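Two diazo compounds, `COC(=O)[CH:6]=[N+:1]=[N-:7]` and `[N-:7]=[N+:1]=[CH:6]S(=O)(=O)c1ccccc1`, meet the same alkyne, `[CH:3]#[C:4]OC`. The first carries a methoxycarbonyl group on C6, the second a phenylsulfonyl group on C6, and nothing else differs. The varied group therefore sits directly on a reacting atom, one that gains a bond. On the alkyne, the methoxy group sits on C4, while C3 bears a hydrogen. Drawn for the methoxycarbonyl member, the reaction is `COC(=O)[CH:6]=[N+:1]=[N-:7].CO[C:4]#[CH:3]>>COC(=O)[C@@H:6]1[N:1]=[N:7][CH:3]=[C:4]1OC`. C6-C4 forms and N7-C3 forms, so a five-membered ring closes, and C6-N1 drops to a single bond while C3-C4 drops from a triple to a double bond.

The forecaster reasoned that the methoxy group would make the alkyne the nucleophilic partner. It reasoned that the decisive interaction would be donation from the alkyne into the empty orbital of the dipole, and that a lower empty orbital would give a lower transition state. The ester group was expected to pull that orbital down efficiently through conjugation with the diazo unit and to put the largest coefficient on C6, though this last point is probably mistaken, as in a diazo ester that orbital is larger on the nitrogens. The phenylsulfonyl group was expected to lower it less, since its acceptance through the pi system should be weaker. The forecaster expected the phenyl ring and the two oxygens on sulfur to obstruct the approach of C4 to C6. The forecaster concluded that the methoxycarbonyl member would have the lower barrier, and it guessed a definite size for the gap.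

What follows is electronic energy at ωB97M-V/def2-TZVP on geometries from B3LYP-D3(BJ)/def2-SVP in the gas phase, with each barrier counted from the separated molecules, wherever nothing else is named. Now the direction of the effect: the blind forecast that the methoxycarbonyl member would have the lower barrier does not hold: the barrier in electronic energy above the separated molecules at ωB97M-V/def2-TZVP//B3LYP-D3(BJ)/def2-SVP in the gas phase for the phenylsulfonyl member, 16.4 kcal/mol, is lower than that for the methoxycarbonyl member, 19.0 kcal/mol. On the margin, the blind forecast of 1.5 kcal/mol for the gap by which the methoxycarbonyl member would lie below the other, both barriers taken in electronic energy above the separated molecules at ωB97M-V/def2-TZVP//B3LYP-D3(BJ)/def2-SVP in the gas phase, came out 4.1 kcal/mol too large. With the phenylsulfonyl group on C6, the barrier in electronic energy above the separated molecules at ωB97M-V/def2-TZVP//B3LYP-D3(BJ)/def2-SVP in the gas phase of the phenylsulfonyl member lies 2.6 kcal/mol below that of the methoxycarbonyl member.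

Charges are IAO charges and bond orders are Wiberg bond orders in the IAO basis, at B3LYP-D3(BJ)/def2-SVP. The atom to inspect at each transition state is the one that carries the group, C6. There, the charge on C6 at the transition state of the phenylsulfonyl member, -0.38 e, is more negative than that at the transition state of the methoxycarbonyl member, -0.18 e. For the forming bonds and the remaining reacting atoms, the two members are about the same in the mean share of their change in bond order that the two forming bonds have made, the charge on N7, the charge on C4, the charge on C3 and the synchronicity, all at the transition state. On the position along the path, the transition state is early in both members.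

The step ends in `COC(=O)[C@@H:6]1[N:1]=[N:7][CH:3]=[C:4]1OC` and `CO[C:4]1=[CH:3][N:7]=[N:1][C@H:6]1S(=O)(=O)c1ccccc1`, each a five-membered ring with its group on C6. At this end of the path, the reaction energy in electronic energy between the separate, relaxed molecules of the two sides at ωB97M-V/def2-TZVP//B3LYP-D3(BJ)/def2-SVP in the gas phase for the methoxycarbonyl member, -56.6 kcal/mol, is higher than that for the phenylsulfonyl member, -63.9 kcal/mol. A second set of barriers completes the comparison: the barrier in electronic energy above the separated molecules at B3LYP-D3(BJ)/def2-SVP in the gas phase for the phenylsulfonyl member, 11.0 kcal/mol, is lower than that for the methoxycarbonyl member, 15.3 kcal/mol.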